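In `[N-:8]=[N+:3]=[O:7].CC(C)C[CH:9]=[CH2:2]>>CC(C)C[C@@H:9]1[N:8]=[N:3][O:7][CH2:2]1`, C9 carries an isobutyl group and one hydrogen, while C2 is a bare methylene end. Facing them are N8 and O7, the two outer atoms of a three-atom chain with N3 in the middle, bonded to both.

The step drawn here, read from left to right, is a 1,3-dipolar cycloaddition of nitrous oxide to an alkene.

Partner A is `[N-:8]=[N+:3]=[O:7]`, which bears N3, O7 and N8, and partner B is `[CH2:2]=[CH:9]CC(C)C`, which bears C2 and C9.

Two bonds form, O7-C2 and N8-C9, and they close a five-membered ring made of C2, C9, N8, N3 and O7. The double bond C2-C9 drops to a single bond, and O7-N3 drops to a single bond as well.

What would one expect from these structures alone? The forecaster reasoned that nitrous oxide would be a poor dipole, very stable and with low-lying frontier orbitals. It reasoned that an alkene with only an alkyl group on it would offer no real activation, and that the climb would be a hard one. The forecaster judged that N8 would be the stronger bonding end and that O7 would be a reluctant bond former. It expected the nitrogen-carbon bond to be clearly ahead of the oxygen-carbon bond, with the shorter distance of the two.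

How long are the two new bonds at the saddle point? The optimised structure has 2.06 Å for O7-C2 and 2.02 Å for N8-C9 at the transition state. The forecast of 2.05 Å for N8-C9 proved 0.03 Å too long, which counts as a hit. For the oxygen end, the forecast of 2.30 Å for O7-C2 proved 0.24 Å too long.

Charges are IAO charges and bond orders are Wiberg bond orders in the IAO basis, at B3LYP-D3(BJ)/def2-SVP. On that scale, O7-C2 has covered 38% of the way to its product bond order at the transition state, and N8-C9 has covered 45% of the way to its product bond order. As to the relative progress of the pair, the blind forecast that N8-C9 would be further along than O7-C2 at the transition state has the numbers leaning in its favour: they put N8-C9 ahead, though not by enough on every measure for a firm call. The two forming bonds have made 41% of their change in bond order on average at the transition state, and this is a central transition state. Turning to the bonds already present in the two partners, the calculation has a bond order of 1.39 for O7-N3 at the transition state, a bond order of 1.48 for C2-C9 and a bond order of 2.09 for N8-N3. The path has a single stage.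

Which partner gives electrons on the way up? Here partner B has given up 0.16 e of charge at the transition state, and partner A has taken up 0.16 e of charge at the transition state.

Energies come next. What follows is electronic energy at B3LYP-D3(BJ)/def2-TZVP on geometries from B3LYP-D3(BJ)/def2-SVP in the gas phase, with each barrier counted from the complex of the two partners, wherever nothing else is named. On the orbital side, the gap from the HOMO of partner A to the LUMO of partner B at B3LYP-D3(BJ)/def2-SVP, 9.7 eV, is larger than the gap from the HOMO of partner B to the LUMO of partner A at B3LYP-D3(BJ)/def2-SVP, 6.5 eV.

What does it cost to bend each partner into shape? The electronic distortion energy of partner B at B3LYP-D3(BJ)/def2-SVP in the gas phase, 8.4 kcal/mol, is smaller than that of partner A, 35.1 kcal/mol. Set against that bending work is an electronic interaction energy of -19.9 kcal/mol between the two distorted partners at the transition state at B3LYP-D3(BJ)/def2-SVP in the gas phase.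

How high is the step, then? The calculation arrives at a barrier of 28.9 kcal/mol at B3LYP-D3(BJ)/def2-TZVP//B3LYP-D3(BJ)/def2-SVP in the gas phase, in electronic energy, above the complex of the two partners. The blind forecast of 28.0 kcal/mol for the barrier in electronic energy above the complex of the two partners at B3LYP-D3(BJ)/def2-TZVP//B3LYP-D3(BJ)/def2-SVP in the gas phase proved 0.9 kcal/mol too low, which counts as a hit.

Where does the step end? The ring closes with a reaction energy of -1.5 kcal/mol at B3LYP-D3(BJ)/def2-TZVP//B3LYP-D3(BJ)/def2-SVP in the gas phase, in electronic energy, between the minima at the two ends of the path. On the same geometries the more reliable ωB97M-V/def2-TZVP gives this step a reaction energy of -9.3 kcal/mol.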